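`[H]/N=[C:4](\[NH:3][C:5](=C)N)[N:8](C)C`

Groups on the reacting atoms, straight off the drawing: C4 is the central carbon of a guanidine and carries three nitrogens, namely the imine nitrogen with its hydrogen, N3 with one hydrogen, and N8 with two methyl groups. C5 stands on N3, and besides N3 it bears a methylene end, joined by a carbon-carbon double bond, and an amino group.

The step on one line: `[H]/N=[C:4](\[NH:3][C:5](=C)N)[N:8](C)C>>[H]/N=[C:4](\[NH-:3])[N+:8](C)(C)[C:5](=C)N`. The steps of its class are taken from two public data sets and computed anew: those in which the same pattern of bonds between the same elements forms, breaks and changes in order.

The reactant `[H]/N=[C:4](\[NH:3][C:5](=C)N)[N:8](C)C` is one neutral molecule, and the drawing has no second partner on either side of the arrow. N8 starts with three carbon neighbours, C4 and the two methyl carbons, and it has no hydrogen. N3 starts with two heavy neighbours, C4 and C5. In the step, N8-C5 forms and N3-C5 breaks. So C5 passes from one nitrogen of the guanidine to another, and it takes its methylene end and its amino group with it. N3 and N8 are both bonded to C4, and at the saddle point the reacting atoms N3, C4, N8 and C5 form a ring of four atoms. N3-C4 and N8-C4 are drawn as single bonds on both sides of the arrow. The hydrogen on N3 stays where it is, so this is a shift of a carbon group and no proton moves. The imine nitrogen keeps its hydrogen and its double bond to C4.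

New in the product `[H]/N=[C:4](\[NH-:3])[N+:8](C)(C)[C:5](=C)N`: N8 now bears four carbons and a formal positive charge, and N3, left with C4 and its hydrogen, bears a formal negative charge. The molecule as a whole remains neutral.

Electronic energies in the gas phase, barriers from the minimum at the reactant end of the path; both levels on geometries from B3LYP-D3(BJ)/def2-SVP.

The barrier of this step: 61.6 kcal/mol at M06-2X/def2-TZVP; 60.6 kcal/mol at ωB97M-V/def2-TZVP; the move, -1.0 kcal/mol.

The 59 steps of its class computed alike show -0.1 kcal/mol in the median for that change, eight of ten between -1.8 kcal/mol and +0.6 kcal/mol: this step lies inside that span.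

The class's median move, -0.1 kcal/mol, is small: what counts on a next step of this class computed alike is the allowance: the barrier at M06-2X/def2-TZVP with the median added came within 1.7 kcal/mol of the barrier at ωB97M-V/def2-TZVP in eight of ten or more of these steps.

On this step itself 61.6 kcal/mol with the median added gives 61.5 kcal/mol, 0.9 kcal/mol from the 60.6 kcal/mol at ωB97M-V/def2-TZVP: within that allowance; with nothing added the two barriers lie 1.0 kcal/mol apart; this step is itself among the 59 steps counted.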